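`C[C:1](=[CH:5][CH-:6][N+:3](c1cc(F)cc(F)c1)=[CH2:8])[CH3:10]`

A: Start with what sits around the reacting atoms. C8 is a methylene end bonded to the positively charged N3. N3 also carries a phenyl ring with two fluorines, and it carries C6, the negatively charged carbon. C6 is bonded to C5, and C5 is double-bonded to C1. C1 bears two methyl groups; one of them is C10, and H10 is bonded to it.

B: Write the step out.

A: Here it is: `C[C:1](=[CH:5][CH-:6][N+:3](c1cc(F)cc(F)c1)=[CH2:8])[CH3:10]>>C[C:1](/[CH:5]=[CH:6]\[N:3](c1cc(F)cc(F)c1)[CH3:8])=[CH2:10]`

B: What has to change?

A: The H10-C10 bond breaks and H10-C8 forms. C10-C1 rises to a double bond, C1-C5 drops to a single bond, C5-C6 rises to a double bond and N3-C8 drops to a single bond.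

A: The step drawn here, read from left to right, is a [1,6] shift of hydrogen from a methyl group, cis to the dipole on the far carbon of the vinyl group, to the methylene end of a vinyl azomethine ylide, giving an N-methyl-1-aminodiene.

B: Where do the geometries come from?

A: The saddle point and the minima on both sides were optimised at B3LYP-D3(BJ)/def2-SVP. Every other level is a single point on those geometries.

B: How high is the barrier, then, and how far does the number differ from level to level?

A: Energies are given in electronic energy at B3LYP-D3(BJ)/def2-SVP in the gas phase and a barrier is counted from the reactant at its lowest located minimum, unless something else is named.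

B: Shifts before barriers. What does the dispersion term do?

A: At B3LYP-D3(BJ)/def2-SVP, in electronic energy, the D3(BJ) dispersion term lowers the barrier, counted from the reactant at its lowest located minimum, by 1.4 kcal/mol.

B: And B3LYP-D3(BJ)/def2-TZVP?

A: In electronic energy in the gas phase, the change from B3LYP-D3(BJ)/def2-SVP to B3LYP-D3(BJ)/def2-TZVP//B3LYP-D3(BJ)/def2-SVP raises the barrier, counted from the reactant at its lowest located minimum, by 2.3 kcal/mol.

B: Now the three remaining levels, one at a time.

A: Take M06-2X/6-31G(d) to begin: in electronic energy in the gas phase, the change from B3LYP-D3(BJ)/def2-SVP to M06-2X/6-31G(d)//B3LYP-D3(BJ)/def2-SVP moves the barrier, counted from the reactant at its lowest located minimum, by 0.0 kcal/mol: the two values count as about the same.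

A: Next, in electronic energy in the gas phase, the change from B3LYP-D3(BJ)/def2-SVP to M06-2X/6-311+G(d,p)//B3LYP-D3(BJ)/def2-SVP raises the barrier, counted from the reactant at its lowest located minimum, by 1.6 kcal/mol.

A: For the third, in electronic energy in the gas phase, the change from B3LYP-D3(BJ)/def2-SVP to M06-2X/def2-TZVP//B3LYP-D3(BJ)/def2-SVP raises the barrier, counted from the reactant at its lowest located minimum, by 2.4 kcal/mol.

B: And the barriers themselves, in the same order?

A: The geometry's own level has a 3.5 kcal/mol barrier at B3LYP-D3(BJ)/def2-SVP in the gas phase, in electronic energy, above the reactant at its lowest located minimum.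

A: With the dispersion term left out, the saddle point stands at a 4.9 kcal/mol barrier at B3LYP/def2-SVP//B3LYP-D3(BJ)/def2-SVP in the gas phase, in electronic energy, above the reactant at its lowest located minimum.

A: The next entry is a 5.8 kcal/mol barrier at B3LYP-D3(BJ)/def2-TZVP//B3LYP-D3(BJ)/def2-SVP in the gas phase, in electronic energy, above the reactant at its lowest located minimum.

A: The remaining three begin with a 3.5 kcal/mol barrier at M06-2X/6-31G(d)//B3LYP-D3(BJ)/def2-SVP in the gas phase, in electronic energy, above the reactant at its lowest located minimum.

A: After it stands a 5.1 kcal/mol barrier at M06-2X/6-311+G(d,p)//B3LYP-D3(BJ)/def2-SVP in the gas phase, in electronic energy, above the reactant at its lowest located minimum.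

A: The third of them has a 5.9 kcal/mol barrier at M06-2X/def2-TZVP//B3LYP-D3(BJ)/def2-SVP in the gas phase, in electronic energy, above the reactant at its lowest located minimum.

B: What does the whole step release from reactant to product, level by level?

A: The geometry's own level has a reaction energy of -27.0 kcal/mol at B3LYP-D3(BJ)/def2-SVP in the gas phase, in electronic energy, between the reactant and the product, each at its lowest located minimum. With the dispersion term left out, the calculation has a reaction energy of -25.8 kcal/mol at B3LYP/def2-SVP//B3LYP-D3(BJ)/def2-SVP in the gas phase, in electronic energy, between the reactant and the product, each at its lowest located minimum. Next stands a reaction energy of -26.3 kcal/mol at B3LYP-D3(BJ)/def2-TZVP//B3LYP-D3(BJ)/def2-SVP in the gas phase, in electronic energy, between the reactant and the product, each at its lowest located minimum. The remaining three begin with a reaction energy of -32.2 kcal/mol at M06-2X/6-31G(d)//B3LYP-D3(BJ)/def2-SVP in the gas phase, in electronic energy, between the reactant and the product, each at its lowest located minimum. After it comes a reaction energy of -31.8 kcal/mol at M06-2X/6-311+G(d,p)//B3LYP-D3(BJ)/def2-SVP in the gas phase, in electronic energy, between the reactant and the product, each at its lowest located minimum. The third of them has a reaction energy of -31.2 kcal/mol at M06-2X/def2-TZVP//B3LYP-D3(BJ)/def2-SVP in the gas phase, in electronic energy, between the reactant and the product, each at its lowest located minimum.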